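Which bonds have to be made and broken in `[CH:9]#[N+:6][CH2-:2].COC(=O)c1ccc([C:1]#[CH:5])cc1>>COC(=O)c1ccc([C:1]2=[CH:5][CH:9]=[N:6][CH2:2]2)cc1`, and what does each molecule bring to them?

As drawn, from left to right, this step is a 1,3-dipolar cycloaddition of a nitrile ylide to an alkyne.

Two bonds have to be made, C9-C5 and C2-C1. As drawn, no pair of bonded atoms comes fully apart, and every atom of the two reactants stands in the one product.

Take the left side. The nitrile ylide `[CH:9]#[N+:6][CH2-:2]` is a chain of three heavy atoms, C9, N6 and C2, in that order. C9 carries one hydrogen and has a triple bond to the nitrogen. N6 bears the formal positive charge. C2, a methylene end, bears the formal negative charge.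

Its partner `COC(=O)c1ccc([C:1]#[CH:5])cc1` is a terminal alkyne on a benzene ring. C5 is the terminal carbon and carries one hydrogen. C1 is the inner alkyne carbon and is attached to the ring, which has a methyl ester group para to the alkyne.

The right side is a single molecule, `COC(=O)c1ccc([C:1]2=[CH:5][CH:9]=[N:6][CH2:2]2)cc1`. C9-C5 joins the two hydrogen-bearing carbons, and C2-C1 joins the methylene end to the carbon that bears the aryl ring. A new five-membered ring results, made up of C1, C5, C9, N6 and C2. C5-C1 drops to a double bond. The triple bond of the nitrile ylide appears in the product as a double bond between C9 and N6. The formal charges on N6 and C2 are gone, and the product is drawn neutral.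

The two reaction energies told here are taken between the separate, relaxed molecules of the two sides, as the product side's energy less the reactant side's; a single level serves throughout, B3LYP-D3(BJ)/def2-SVP in the gas phase, for geometries and harmonic frequencies too; in this class two molecules become one; each species counts as an ideal gas at 1 atm, 298.15 K.

The electronic reaction energy of this step, -93.7 kcal/mol, becomes -74.8 kcal/mol in free energy: the correction amounts to +18.9 kcal/mol.

The entropy term alone comes to +14.1 kcal/mol: the product is one molecule where two moved and turned freely, and that motion is now vibration; zero-point energy and thermal enthalpy make up the other +4.8 kcal/mol of the correction.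

Across all classes, over 22,021 computed steps in which two molecules become one (none larger than 28 non-hydrogen atoms), the median correction is +18.1 kcal/mol, four in five from +16.1 kcal/mol to +19.7 kcal/mol; for a similar step of a class not counted here: add 18.1 kcal/mol to its electronic reaction energy; margin 2.0 kcal/mol. The margin is too narrow for some kinds of joining, though, whose correction is only about 15 kcal/mol.

Set apart as this class, 296 counted steps show a median correction of +19.5 kcal/mol, with +18.7 kcal/mol to +20.5 kcal/mol for four in five; this step lies inside that range.

For a further step of the class: add 19.5 kcal/mol to its electronic reaction energy to obtain the one in free energy; margin 1.0 kcal/mol (how far that range reaches from its median); both margins are on the correction between the two kinds of energy, neither on the level's own error.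

On this step, by the count of molecules alone, -93.7 kcal/mol plus 18.1 kcal/mol gives -75.6 kcal/mol, 0.8 kcal/mol from the computed -74.8 kcal/mol: inside the count's margin of 2.0 kcal/mol.

The class's rule yields -93.7 kcal/mol plus 19.5 kcal/mol, that is -74.2 kcal/mol, and leaves 0.6 kcal/mol to the computed -74.8 kcal/mol: inside the class's margin of 1.0 kcal/mol; the nearer estimate is the class's.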